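`COC(=O)[C:3]1=[C:2](c2ccccc2)[O:10][C:4](=[O:9])[C:6]1=[O:1]`

Question: what does exchanging the cyclobutyl group on C3 for a methoxycarbonyl group do to the barrier for loss of carbon monoxide from this ring, and to its transition state?

Both reactants are five-membered rings of O10, C2, C3, C6 and C4, drawn as `COC(=O)[C:3]1=[C:2](c2ccccc2)[O:10][C:4](=[O:9])[C:6]1=[O:1]` for the methoxycarbonyl member and `c1ccc([C:2]2=[C:3](C3CCC3)[C:6](=[O:1])[C:4](=[O:9])[O:10]2)cc1` for the cyclobutyl member. C2 carries a phenyl group and is joined to O10 and, by a double bond, to C3. C6 and C4 are carbonyl carbons, with O1 on C6 and O9 on C4. C3 carries the group that varies.

The step is drawn as `COC(=O)[C:3]1=[C:2](c2ccccc2)[O:10][C:4](=[O:9])[C:6]1=[O:1]>>COC(=O)[C:3]([C:2](c1ccccc1)=[O:10])=[C:6]=[O:1].[C-:4]#[O+:9]`. O10-C4 and C4-C6 break, and C4 leaves with O9 as carbon monoxide. O10-C2 rises to a double bond, C6-C3 rises to a double bond, C4-O9 rises to a triple bond, and C3-C2 drops to a single bond. The varied group sits on C3, an atom that loses no bond but changes bond order on both sides, next to C6, which loses C4.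

The forecaster reasoned that negative character would gather along O1, C6 and C3 as the ketene began to form. It expected the ester group to take up that density by conjugation. It expected the same conjugation to help the product as well. The forecaster thought the cyclobutyl group would do nothing of the kind for the polarized transition state. It also reasoned that conjugation of the ester with the ring in the reactant would lower the starting point. The forecaster concluded that the methoxycarbonyl member would have the lower barrier, by a gap trimmed through that effect.

Unless something else is named, an energy here is an electronic energy at ωB97M-V/def2-TZVP on geometries from B3LYP-D3(BJ)/def2-SVP in the gas phase, and a barrier is counted from the reactant at its lowest located minimum. The blind forecast that the methoxycarbonyl member would have the lower barrier holds: the barrier in electronic energy above the reactant at its lowest located minimum at ωB97M-V/def2-TZVP//B3LYP-D3(BJ)/def2-SVP in the gas phase for the cyclobutyl member, 32.2 kcal/mol, is higher than that for the methoxycarbonyl member, 28.3 kcal/mol. On the size of the effect, the blind forecast of 2.5 kcal/mol for the gap by which the methoxycarbonyl member would lie below the other, both barriers taken in electronic energy above the reactant at its lowest located minimum at ωB97M-V/def2-TZVP//B3LYP-D3(BJ)/def2-SVP in the gas phase, came out 1.4 kcal/mol too small, which counts as a hit. From one member to the other, the barrier in electronic energy above the reactant at its lowest located minimum at ωB97M-V/def2-TZVP//B3LYP-D3(BJ)/def2-SVP in the gas phase of the methoxycarbonyl member lies 3.9 kcal/mol below that of the cyclobutyl member.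

Turning to the transition states, charges are IAO charges and bond orders are Wiberg bond orders in the IAO basis, at B3LYP-D3(BJ)/def2-SVP. The bonds to ask about are the two that break. O10-C4 at the transition state of the methoxycarbonyl member, 2.07 Å, is shorter than that bond at the transition state of the cyclobutyl member, 2.11 Å. For the second breaking bond, C4-C6 at the transition state of the methoxycarbonyl member, 2.09 Å, is shorter than that bond at the transition state of the cyclobutyl member, 2.13 Å. Within each member, O10-C4 is further along than C4-C6 at the transition state of the methoxycarbonyl member, and at the transition state of the cyclobutyl member, C4-C6 is less advanced than O10-C4. As for the position on the path, the transition state is late in both members. On the charges, the charge on O10 at the transition state of the methoxycarbonyl member, -0.39 e, is more positive than that at the transition state of the cyclobutyl member, -0.42 e, and the two members are about the same in the charge on C4 and the charge on C6, all at the transition state.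

The step ends at the separate ketene and carbon monoxide, and the reaction energy in electronic energy between the separate, relaxed molecules of the two sides at ωB97M-V/def2-TZVP//B3LYP-D3(BJ)/def2-SVP in the gas phase for the methoxycarbonyl member, 12.1 kcal/mol, is lower than that for the cyclobutyl member, 15.9 kcal/mol. For the two barriers at the level of the geometries, the barrier in electronic energy above the reactant at its lowest located minimum at B3LYP-D3(BJ)/def2-SVP in the gas phase for the cyclobutyl member, 34.2 kcal/mol, is higher than that for the methoxycarbonyl member, 31.2 kcal/mol.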